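Here is the step as drawn: `n1c(c2ccc(OC[C@]([NH+:1]3CCCC3)([O-:2])OCC(F)(F)F)c(Cl)c2o1)-c1c(F)cc(cc1)Cl.[c:10]1(cccc[nH:5]1)=[O:9]>>O(C[C@@](OCC(F)(F)F)([OH:2])[N:1]1CCCC1)c1c(Cl)c2c(c(-c3c(cc(Cl)cc3)F)no2)cc1.c1ccc[c:10]([OH:9])[n:5]1`.

The forecaster thought first of the charges. It reasoned that a negative oxygen and a positive nitrogen on one carbon would be very costly in the gas phase.

In kind, the step is a proton relay via 2-pyridone which converts a zwitterionic tetrahedral adduct into the neutral form.

In the substrate, O2 carries the negative charge, and N1, the pyrrolidine nitrogen, carries H1 and the positive charge. Both O2 and N1 are attached to the same carbon. In the pyridone, H5 is on N5, and O9 is double-bonded to C10. The bonds O2-H5 and H1-O9 form; N1-H1 and N5-H5 break.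

The forecaster judged that O2 would be a strong base and N1 a good acid. It expected the collapse of the charges to be strongly downhill. The forecaster pictured the two molecules tightly bound through short contacts from H5 to O2 and from H1 to O9. It concluded that so much driving force and so little reorganisation should keep the barrier down.

For the geometry, the forecaster reasoned that the alkoxide would pull H5 first because that event would be the most strongly driven. It expected N5-H5 to be well stretched at the saddle point. The pyridone should then look like its anion, and that should make O9 basic enough to take H1. H1 was thought to lie about evenly shared by N1 and O9.

Now to the calculation. Behind both energies and geometries stands OrbMol v2, a neural network potential. The measure is gas-phase free energy (low modes treated after Grimme, at 298 K and 1 atm), from the minimum on the reactant side; in that minimum the molecules form one complex.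

For this relay the calculation yields a barrier of 2.5 kcal/mol. The blind forecast of 2.5 kcal/mol for the barrier is exactly the calculated value. Next comes a reaction energy that comes to 0.0 kcal/mol between the path's two minima, with the products together as one complex. At this level and between these minima, the step is less favourable than the strongly downhill collapse that the forecaster expected. Only one starting conformer and arrangement of the partners was followed.

Then the bonds themselves. The reactant side has N1-H1 of length 1.05 Å at the path's reactant end and N5-H5 at 1.05 Å at the path's start. The product side has an O2-H5 separation of 1.00 Å at the path's end and H1-O9 at 1.01 Å at the path's end.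

GFN2-xTB supplied the Wiberg bond orders. Around H5 the transition state shows O2-H5 with a bond order of 0.54 at the transition state and N5-H5 with a bond order of 0.32. Around H1 it shows H1-O9 with a bond order of 0.24 and N1-H1 with a bond order of 0.65. In the pyridone ring the carbon and its oxygen show O9-C10 with a bond order of 1.36.

The distances in that same structure come next, with N1-H1 measuring 1.12 Å in the transition state and O2-H5 at 1.12 Å in the transition structure. On the pyridone nitrogen the computation gives N5-H5 of length 1.39 Å at the transition state. The guess of 1.40 Å for N5-H5 is 0.01 Å longer than the calculated value. The pyridone oxygen gives H1-O9 of length 1.42 Å at the saddle. The forecast of 1.35 Å for H1-O9 is 0.07 Å shorter than the calculated value. By both bond order and distance, H1 lies further towards N1 at the saddle than the guess of about even sharing put it. The potential approximates ωB97M-V in def2-TZVPD. A shift fitted to DFT on similar steps lowered the energy of the saddle point by three tenths of a kcal/mol.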